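How high is the barrier when a rhodium centre hands its hydride to an alkene that sits on the same metal? This case is a single step at one rhodium centre, and the drawing sets out both of its ends.

`[RhH:1]<-1(<-[CH2:5]=[CH:6]1CS(c1nnc(-c2cc(OC)c(OC)c(OC)c2)s1)(=O)=O)(<-[C-:3]#[O+])(<-[C-:7]#[O+])<-[P:4](C1CCCCC1)(C1CCCCC1)C1CCCCC1>>[Rh:1](<-[C-:3]#[O+])(<-[C-:7]#[O+])([C@H:6](CS(=O)(c1nnc(-c2cc(c(OC)c(OC)c2)OC)s1)=O)[CH3:5])<-[P:4](C1CCCCC1)(C1CCCCC1)C1CCCCC1`

Both geometries and energies were obtained with OrbMol v2 (a neural network potential). The drawing is read first, beginning at the metal. At the start Rh1 carries tricyclohexylphosphine and two carbon monoxide ligands. The labels place the phosphorus at P4 and the carbonyl carbons at C3 and C7. Beside these ligands, H1 sits on the metal and an alkene is held side-on through C5 and C6. C5 is the terminal methylene carbon. C6 carries a methylene group that leads to a sulfone, and the sulfone sulfur sits on a thiadiazole ring. The far carbon of that ring bears a phenyl ring with three methoxy groups. This arm keeps all its bonds through the step.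

The drawing shows an insertion of an alkene into a rhodium-hydrogen bond that gives the branched alkyl. As drawn, C5-H1 forms, and Rh1-H1 and Rh1-C5 break. At the end, C6 stands on Rh1 as a stereocentre bearing the sulfonylmethyl arm, and C5 has become a methyl group that contains the former H1.

The drawing leaves the geometry open. Does the alkene begin in line with the hydride? At the start the alkene lies across the line from Rh1 to H1, so its turn is part of the climb. How many ligand arrangements enter the calculation? One arrangement of the ligands was computed. How far apart are C5 and H1 at the top of the climb? C5-H1 is 1.64 Å at the transition state and 1.09 Å at the end. How firmly does the metal keep H1 at that point? Rh1-H1 runs from 1.56 Å at the start to 1.60 Å in the transition structure. What distance separates the metal from the carbon that leaves it? At the saddle point Rh1-C5 is 2.22 Å. The alkene carbons give their own account of the step. C6-C5 comes to 1.44 Å at the saddle point, against 1.41 Å at the start and 1.54 Å at the end. The remaining ligands stay on the metal throughout. At the start Rh1-P4 is 2.35 Å, at the saddle point 2.39 Å, and at the start Rh1-C3 is 1.93 Å, at the saddle point 1.90 Å. At the transition state Rh1-C7 is 1.93 Å; it is 1.95 Å at the start and 1.88 Å at the end.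

The energies need a word on their origin. OrbMol v2 aims to copy ωB97M-V/def2-TZVPD; a small network trained at this level on like steps corrected the electronic energies. Electronic energies contain no zero-point energy, and a hydrogen moves in this step. The zero is the first minimum, with gas-phase electronic energy. The profile passes through a saddle point 14.5 kcal/mol above the start. The barrier is that of a single initial conformer. The second minimum sits 9.9 kcal/mol below the first, and the profile carries an activation barrier of 24.4 kcal/mol for the way back.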